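Exam question: along what path does the reaction `COC/[CH:3]=[S+:6]/[O-:4].C[C:1]#[C:9]c1ccoc1>>COC[C@H:3]1[S:6][O:4][C:1](C)=[C:9]1c1ccoc1` run, where does its transition state lie, and how do the new bonds change on the way?

Answer. Start with the groups on the reacting atoms. In the sulfine `COC/[CH:3]=[S+:6]/[O-:4]`, C3 carries one hydrogen and a methoxymethyl group, and it is doubly bonded to S6; S6 carries the formal positive charge and O4, next to it, the formal negative charge. In the alkyne `C[C:1]#[C:9]c1ccoc1`, C1 carries a methyl group and C9 carries a furan ring, so the two ends of the triple bond bear different groups. As drawn, from left to right, this step is a 1,3-dipolar cycloaddition of a sulfine (a thiocarbonyl oxide) to an alkyne. The drawn product `COC[C@H:3]1[S:6][O:4][C:1](C)=[C:9]1c1ccoc1` has C3 bonded to C9 and O4 bonded to C1, so C3-C9 and O4-C1 are the two new bonds. The new ring has five atoms, C3, S6, O4, C1 and C9, and it keeps the methoxymethyl group on C3, the methyl group on C1 and the furan ring on C9. C3-S6 drops to a single bond, and the triple bond C9-C1 of the alkyne is a double bond in the product. The formal charges on S6 and O4 are gone in the drawn product.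

The drawings leave three things open: the height of the barrier, the place of the transition state and the timing of the two new bonds. Energies and bond orders come next. Unless something else is named, an energy here is an electronic energy at B3LYP-D3(BJ)/def2-SVP in the gas phase, and a barrier is counted from the complex of the two partners. The bond orders are of Wiberg's kind, in the IAO basis.

For C3-C9 and O4-C1, the calculation finds that at 26% of the stretch of the path in which the bonds change the electronic energy at B3LYP-D3(BJ)/def2-SVP in the gas phase is 19.1 kcal/mol above the complex of the two partners, with C3-C9 at 2.41 Å (bond order 0.18), O4-C1 at 2.22 Å (0.19).

Where does the transition state lie? The transition state lies at 38% of the stretch of the path in which the bonds change. Judged by how far the bond changes have come, the transition state is early. How high does the transition state stand? The climb comes out as a 20.9 kcal/mol barrier in electronic energy above the complex of the two partners at B3LYP-D3(BJ)/def2-SVP in the gas phase. Beside it stands a 27.7 kcal/mol barrier in electronic energy above the complex of the two partners at ωB97M-V/def2-TZVP//B3LYP-D3(BJ)/def2-SVP in the gas phase.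

Do C3-C9 and O4-C1 change together, or one after the other? Along the path C3-C9 and O4-C1 change together. C3-C9 and O4-C1 are about equally far along at the transition state, and along the path the bonds change in one stage. C3-C9 is half changed at 51% of the stretch of the path in which the bonds change, and O4-C1 is half changed at 53% of that stretch.

What do C3-C9 and O4-C1 look like at the next point along the path? At 51% of the stretch of the path in which the bonds change the electronic energy at B3LYP-D3(BJ)/def2-SVP in the gas phase is 17.8 kcal/mol above the complex of the two partners, with C3-C9 at 2.13 Å (bond order 0.50), O4-C1 at 1.93 Å (0.50). The point at 51% of that stretch is not the path's end: its energy stands 71.8 kcal/mol above the minimum at the product end of the path. The step as a whole comes out with a reaction energy in electronic energy between the minima at the two ends of the path at B3LYP-D3(BJ)/def2-SVP in the gas phase that comes to -54.0 kcal/mol. The def2-SVP basis is too small for the bonds of oxidised sulfur. With the geometries unchanged, a better level, ωB97M-V/def2-TZVP, gives this step a reaction energy of -45.4 kcal/mol.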